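The starting material `C[c:5]1c(N)[n:7][cH:4][cH:2][n:3]1` is a six-membered ring with two nitrogens, N3 and N7, across from each other. C5 carries a methyl group and is bonded to N3; its other ring neighbour is the carbon that bears the amino group, and that carbon is bonded to N7. C4 and C2 each carry one hydrogen and sit next to each other, C4 on N7 and C2 on N3.

In the product `C[C:5]12C(N)=[N:7][CH:4]1[CH:2]=[N:3]2` a new bond C5-C4 forms across the ring, so the single ring becomes two fused four-membered rings that share this bond. C5 ends up with four single bonds: to the methyl group, to N3, to C4 and to the amino-bearing carbon. C2-N3 is drawn as a double bond in the product, and C4-C2 as a single bond. At the saddle point the reacting atoms form a ring of four atoms.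

All structures along this step were optimised at B3LYP-D3(BJ)/def2-SVP, and the other levels were then applied to those structures. How high is the climb to this saddle point, and how much does the figure move when the level is changed?

The bookkeeping comes before any energy: barriers are counted from the minimum at the reactant end of the path; unless something else is named they are given in electronic energy, in the gas phase, at B3LYP-D3(BJ)/def2-SVP.

Take the shifts one at a time, beginning with the level that shares the basis set. The calculation finds that going from B3LYP-D3(BJ)/def2-SVP to B3LYP/def2-SVP//B3LYP-D3(BJ)/def2-SVP, in electronic energy in the gas phase, moves the barrier, counted from the minimum at the reactant end of the path, by 0.6 kcal/mol, which counts as about the same. For the remaining level, going from B3LYP-D3(BJ)/def2-SVP to ωB97M-V/def2-TZVP//B3LYP-D3(BJ)/def2-SVP, in electronic energy in the gas phase, lowers the barrier, counted from the minimum at the reactant end of the path, by 5.5 kcal/mol.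

Now the barriers themselves, in the same order of levels. The geometry's own level gives a 101.1 kcal/mol barrier in electronic energy above the minimum at the reactant end of the path at B3LYP-D3(BJ)/def2-SVP in the gas phase. Next comes a 100.4 kcal/mol barrier in electronic energy above the minimum at the reactant end of the path at B3LYP/def2-SVP//B3LYP-D3(BJ)/def2-SVP in the gas phase. The third value for closing C5-C4 is a 95.6 kcal/mol barrier in electronic energy above the minimum at the reactant end of the path at ωB97M-V/def2-TZVP//B3LYP-D3(BJ)/def2-SVP in the gas phase.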